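Let us put the reaction on the board and read it slowly: `C[C:6]#[N+:4][CH2-:9].C[C:7](C)=[CH:3]OC(F)(F)F>>C[C:6]1=[N:4][CH2:9][C@@H:3](OC(F)(F)F)[C:7]1(C)C`.

Take the left partner, `[CH2-:9][N+:4]#[C:6]C`. C6 carries a methyl group and is joined to N4, and N4 is joined in turn to C9. C9 is a methylene end with two hydrogens, and it bears the formal negative charge, while N4 bears the formal positive charge. So C6, N4 and C9 stand in a chain, with a carbon at each end.

Now the other partner, `C[C:7](C)=[CH:3]OC(F)(F)F`. C7 carries two methyl groups and no hydrogen. C3 carries one hydrogen and an oxygen, and that oxygen holds the trifluoromethyl group. C7 and C3 are joined by the double bond.

As drawn, from left to right, this step is a 1,3-dipolar cycloaddition of a nitrile ylide to an alkene.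

The right side, `C[C:6]1=[N:4][CH2:9][C@@H:3](OC(F)(F)F)[C:7]1(C)C`, tells us what must happen to these atoms. C6-C7 forms, C9-C3 forms, and these are the two new bonds. C7-C3 drops to a single bond, and C6-N4 drops from a triple to a double bond. The methyl group stays on C6, the two methyl groups stay on C7, and the oxygen with its trifluoromethyl group stays on C3. The drawn product has a ring of five atoms.

The drawing leaves open how the two new bonds come about along the path. We fix our terms and then follow that path. Unless something else is named, an energy here is an electronic energy at B3LYP-D3(BJ)/def2-SVP in the gas phase and a barrier is counted from the complex of the two partners. The bond orders are of Wiberg's kind, in the IAO basis and the charges are IAO charges.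

We keep our eyes on the atom pairs C6 and C7, and C9 and C3. In the calculation, 25% of the way along the stretch of the path in which the bonds change, the electronic energy at B3LYP-D3(BJ)/def2-SVP in the gas phase lies 10.3 kcal/mol above the complex of the two partners; C6-C7 measures 2.49 Å (bond order 0.14), C9-C3 measures 2.63 Å (0.13).

Where does the transition state lie? The transition state comes at 37% of the stretch of the path in which the bonds change.

How high does it stand? The calculation gives a barrier that comes to 11.4 kcal/mol above the complex of the two partners, in electronic energy at B3LYP-D3(BJ)/def2-SVP in the gas phase. Beside it stands a barrier that comes to 12.8 kcal/mol above the complex of the two partners, in electronic energy at ωB97M-V/def2-TZVP//B3LYP-D3(BJ)/def2-SVP in the gas phase.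

How far have the two new bonds come by then? At the transition state the two forming bonds stand, on average, at 24% of their change in bond order; under 40% counts as early and over 60% as late, so it is early; the per cent of the stretch measures something else, the place on the way.

Which of C6-C7 and C9-C3 has come further at that saddle point? C6-C7 and C9-C3 are about equally far along at the transition state.

And do these two bonds change one after the other, or together? Along the path C9-C3 and C6-C7 change together. The path runs in one stage.

Back to the atoms C6, C7, C9 and C3: 99% of the way along the stretch of the path in which the bonds change, the electronic energy at B3LYP-D3(BJ)/def2-SVP in the gas phase lies 48.3 kcal/mol below the complex of the two partners; C6-C7 measures 1.72 Å (bond order 0.89), C9-C3 measures 1.66 Å (0.94). The point at 99% of that stretch is not the path's end: its energy stands 16.1 kcal/mol above the minimum at the product end of the path. The step comes out with a -64.4 kcal/mol reaction energy between the minima at the two ends of the path, in electronic energy at B3LYP-D3(BJ)/def2-SVP in the gas phase. On the same geometries the more reliable ωB97M-V/def2-TZVP gives this step a reaction energy of -73.4 kcal/mol.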